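The question: what does the transition state of `N#CC[S@:9](=[O:3])[S:6][CH:8]1CCCC1>>N#CC[S:9][OH:3].C1CC[C:8](=[S:6])C1` look like, and how high is its barrier?

At first sight of the structures the forecaster thought that O3 would reach back across a cyclic arrangement and pull H8 off C8, and that the S6-S9 bond would cleave. The step drawn here, read from left to right, is a syn elimination of a thiosulfinate over five centres, giving a thiocarbonyl compound and a sulfenic acid. In the drawing, S9 carries O3 and the cyanomethyl group, S6 links S9 to C8, and C8 is the cyclopentane carbon that bears H8. H8-O3 forms, H8-C8 and S6-S9 break, C8-S6 rises to a double bond and S9-O3 drops to a single bond.

The forecaster reasoned that S6-S9 would be long and weak and would cost little to break. It thought that O3 would already stand close to H8. It also argued that the two alkyl arms of the ring would stabilise the new carbon-sulfur double bond. The cyano group was expected to pull electron density and to make the sulfinyl sulfur a slightly better leaving fragment. The forecaster concluded that these features should lower the barrier, and it settled on a figure for it. For the hydrogen in transit it guessed one length for H8-C8 and one for H8-O3. It judged that the bonds would stand about midway and that the transition state would be central.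

The calculation takes these points one at a time. Along the path the bonds change in one stage, and the saddle point has a single imaginary frequency of 1191i cm-1. Of the stretching of the three forming and breaking bonds in the imaginary mode, H8-O3 makes up 49%; of the stretching of the three forming and breaking bonds in the imaginary mode, H8-C8 makes up 50%; of the stretching of the three forming and breaking bonds in the imaginary mode, S6-S9 makes up 0%. The reacting atoms form a ring of five atoms, with an angle H8-C8-S6-S9 of -2° at the transition state.

The new bond to oxygen settles with H8-O3 at 0.99 Å at the product end of the path. The optimised saddle point has H8-O3 at 1.25 Å at the transition state. The forecast of 1.25 Å for H8-O3 proved exactly right, which counts as a hit. The bond to carbon starts with H8-C8 at 1.10 Å at the reactant end of the path. The same saddle point has H8-C8 at 1.34 Å at the transition state. On that distance, the forecast of 1.35 Å for H8-C8 proved 0.01 Å too long, which counts as a hit. The sulfur-sulfur bond runs from S6-S9 at 2.20 Å at the reactant end of the path to S6-S9 at 2.62 Å at the transition state.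

Bond orders are Wiberg bond orders in the IAO basis and charges are IAO charges, at B3LYP-D3(BJ)/def2-SVP. The two bonds to hydrogen carry an H8-O3 bond order of 0.43 at the transition state and an H8-C8 bond order of 0.44. Between the breaking bonds, the bond order of S6-S9 at the transition state, 0.38, is smaller than that of H8-C8, 0.44. Around the sulfur atoms the structure holds a C8-S6 bond order of 1.36 at the transition state and an S9-O3 bond order of 1.13. The sulfinyl sulfur S9 goes from 0.96 e on S9 at the reactant end of the path to 0.67 e on S9 at the transition state, and its oxygen goes from -0.78 e on O3 at the reactant end of the path to -0.64 e on O3 at the transition state.

How far has each bond come? H8-O3 has made 56% of its change in bond order, H8-C8 has made 51% of its change in bond order, and S6-S9 has made 52% of its change in bond order. On average the three forming and breaking bonds stand at 53% of their change in bond order. The blind forecast that the transition state would be central holds: the transition state is central.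

That leaves the energy. Unless something else is named, barriers are counted from the reactant at its lowest located minimum and given in electronic energy, in the gas phase, at ωB97M-V/def2-TZVP//B3LYP-D3(BJ)/def2-SVP. Between the two sides of the step the calculation has a reaction energy that comes to 12.2 kcal/mol between the separate, relaxed molecules of the two sides, in electronic energy at ωB97M-V/def2-TZVP//B3LYP-D3(BJ)/def2-SVP in the gas phase. A continuum medium comes next, and the barrier, counted from the reactant at its lowest located minimum, moves by 0.0 kcal/mol on the way from the gas phase into the SMD (solvation model based on density) continuum model of acetonitrile, at B3LYP-D3(BJ)/def2-SVP, in electronic energy: the two values count as about the same. The barrier, counted from the reactant at its lowest located minimum, moves by 0.1 kcal/mol on the way from the gas phase into the SMD (solvation model based on density) continuum model of toluene, at B3LYP-D3(BJ)/def2-SVP, in electronic energy: the two values count as about the same. On the geometries optimised at B3LYP-D3(BJ)/def2-SVP, the saddle point's and those of the minima on both sides, the barrier in electronic energy above the reactant at its lowest located minimum in the gas phase comes to 16.1 kcal/mol at B3LYP-D3(BJ)/def2-SVP, 24.7 kcal/mol at B3LYP-D3(BJ)/def2-TZVP, 20.4 kcal/mol at M06-2X/6-311+G(d,p), 25.3 kcal/mol at PBE0-D3(BJ)/def2-TZVP and 28.5 kcal/mol at ωB97M-V/def2-TZVP. The blind forecast of 26.0 kcal/mol for the barrier in electronic energy above the reactant at its lowest located minimum at ωB97M-V/def2-TZVP//B3LYP-D3(BJ)/def2-SVP in the gas phase proved 2.5 kcal/mol too low.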